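Question: for the ring opening of `CN1C2C=CC21N` to `Cn1cccc1N`, how high is the barrier at each level applied to the same set of optimised structures, and how does the number move from one level to the next?

At the saddle point the two carbons of the breaking bond form a ring of three atoms with a nitrogen that stays bonded to both, while the bonds that break or change order make up the ring of four carbons. To see where these rings lie, read the labelled reaction `CN1[CH:3]2[CH:8]=[CH:5][C:2]12N>>Cn1[cH:3][cH:8][cH:5][c:2]1N`. In the reactant `CN1[CH:3]2[CH:8]=[CH:5][C:2]12N`, C2 and C3 are bonded to each other and both are bonded to the nitrogen that carries the methyl group. C2 also carries the amino group. The same two carbons are tied by a second bridge, C3 to C8, C8 to C5, C5 to C2, and this bridge holds the drawn double bond C5-C8. The bond C2-C3 is thus shared by two small rings.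

In the product `Cn1[cH:3][cH:8][cH:5][c:2]1N` the bond C2-C3 is gone. C2-C3 breaks, and no new bond between heavy atoms is drawn in its place. What remains is one five-membered ring made of the nitrogen, C3, C8, C5 and C2. No atom leaves and no hydrogen moves, so the step is an isomerisation within one molecule.

Two things are open. How high is the climb to the point where C2-C3 gives way? How does that height respond when other levels are evaluated on these structures?

An energy needs its convention stated beforehand: barriers are counted from the minimum at the reactant end of the path; unless something else is named they are given in electronic energy, in the gas phase, at B3LYP-D3(BJ)/def2-SVP.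

As for the climb out of the reactant, with the saddle point and the minima on both sides kept as optimised at B3LYP-D3(BJ)/def2-SVP, the barrier in electronic energy above the minimum at the reactant end of the path in the gas phase comes to 14.0 kcal/mol at B3LYP-D3(BJ)/def2-SVP, 17.5 kcal/mol at M06-2X/def2-TZVP and 17.6 kcal/mol at ωB97M-V/def2-TZVP.

Next come the reaction energies, in the same order of levels. At the geometry's own level the calculation gives a reaction energy of -84.2 kcal/mol in electronic energy between the minima at the two ends of the path at B3LYP-D3(BJ)/def2-SVP in the gas phase. The second level gives a reaction energy of -78.0 kcal/mol in electronic energy between the minima at the two ends of the path at M06-2X/def2-TZVP//B3LYP-D3(BJ)/def2-SVP in the gas phase. The third gives a reaction energy of -77.2 kcal/mol in electronic energy between the minima at the two ends of the path at ωB97M-V/def2-TZVP//B3LYP-D3(BJ)/def2-SVP in the gas phase.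

Now the shifts of the barrier against the geometry's own level. According to the calculation, in electronic energy in the gas phase, the change from B3LYP-D3(BJ)/def2-SVP to M06-2X/def2-TZVP//B3LYP-D3(BJ)/def2-SVP raises the barrier, counted from the minimum at the reactant end of the path, by 3.6 kcal/mol. For the remaining level, in electronic energy in the gas phase, the change from B3LYP-D3(BJ)/def2-SVP to ωB97M-V/def2-TZVP//B3LYP-D3(BJ)/def2-SVP raises the barrier, counted from the minimum at the reactant end of the path, by 3.7 kcal/mol.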